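`C[C:6]#[N+:3][CH2-:1].CO/[CH:8]=[CH:7]/C=O`

Take the bonds that have to be made, C6-C8 and C1-C7, and find their atoms in `C[C:6]#[N+:3][CH2-:1].CO/[CH:8]=[CH:7]/C=O>>CO[C@@H:8]1[C:6](C)=[N:3][CH2:1][C@H:7]1C=O`. The step drawn here, read from left to right, is a 1,3-dipolar cycloaddition of a nitrile ylide to an alkene. What do you start from? On the left stands the nitrile ylide `[CH2-:1][N+:3]#[C:6]C`: N3 carries the positive charge and is triple-bonded to C6, and C1 is a methylene end with the negative charge. Its partner is the alkene `CO/[CH:8]=[CH:7]/C=O`, with its two substituents drawn trans across the double bond between C8 and C7. And on the right? There you have one molecule, `CO[C@@H:8]1[C:6](C)=[N:3][CH2:1][C@H:7]1C=O`, with a five-membered ring that holds one nitrogen. Going round it, you meet C8, C6, N3, C1 and C7. What is gone on the product side? No bond breaks outright, but C8-C7 drops to a single bond. The carbon-nitrogen triple bond of the ylide is a double bond in the product, and both formal charges have vanished from the drawing. What sits at the reacting atoms? C6 carries a methyl group, C8 a methoxy group and a hydrogen, C7 an aldehyde group and a hydrogen, and C1 two hydrogens. In the product, C8 and C7 are both drawn as stereocentres. Only the level of the energy changes: the geometries are those of B3LYP-D3(BJ)/def2-SVP; the energies are electronic, in the gas phase; each reaction energy is taken between the separate, relaxed molecules of the two sides. The reaction energy of this step is -60.3 kcal/mol at B3LYP-D3(BJ)/def2-SVP, -68.3 kcal/mol at ωB97M-V/def2-TZVP: the reaction energy shifts by -8.0 kcal/mol. In this class, with 262 steps counted, the median shift is -6.6 kcal/mol, with eight of ten between -7.9 kcal/mol and -5.8 kcal/mol; this step is among those counted and lies under that span. For a further step of this class, the class's rule gives its reaction energy at ωB97M-V/def2-TZVP as the one at B3LYP-D3(BJ)/def2-SVP less 6.6 kcal/mol, allowing 1.3 kcal/mol, that span's farthest reach from its median; the margin tells how well the one level can stand in for the other in this class, not how accurate either is. Applied to this step, the rule turns -60.3 kcal/mol into -66.9 kcal/mol (less 6.6 kcal/mol), where ωB97M-V/def2-TZVP gives -68.3 kcal/mol, 1.4 kcal/mol away, outside the margin.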